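Bonds to make and bonds that lose order, all by atom label, start from this drawing: `FC(F)(F)[C:1]([CH:8]=[C:5]=[O:9])=[O:4].CC[CH:10]=[O:6]>>CC[C@H:10]1[O:4][C:1](C(F)(F)F)=[CH:8][C:5](=[O:9])[O:6]1`. The step drawn here, read from left to right, is a [4+2] cycloaddition of an alpha-oxoketene with a carbonyl compound to a 1,3-dioxin-4-one.

Two bonds have to be made: O4-C10 and C5-O6. No bond is cut outright, no atom leaves, and every atom of both molecules ends up in the one product. The rest is a change of bond order. C10-O6 drops to a single bond, O4-C1 drops to a single bond, C8-C5 drops to a single bond, and C1-C8 rises to a double bond.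

Reading `[O:9]=[C:5]=[CH:8][C:1](=[O:4])C(F)(F)F`: C1 is a ketone carbon carrying the trifluoromethyl group, double-bonded to O4 and joined to C8. C8 carries one hydrogen and is double-bonded to C5, the ketene carbon, which is double-bonded to O9. This molecule brings O4, C1, C8 and C5 into the new ring, and O9 stays outside it. The partner `CC[CH:10]=[O:6]` is propanal: C10 carries an ethyl group and one hydrogen and is double-bonded to O6. It brings C10 and O6 into the ring.

The product `CC[C@@H:10]1[O:6][C:5](=[O:9])[CH:8]=[C:1](C(F)(F)F)[O:4]1` has a new six-membered ring. C10 now bears the ethyl group, one hydrogen, O4 and O6, and is drawn as a stereocentre with one defined configuration. C1 bears the trifluoromethyl group and O4. C8 keeps its hydrogen. C5 is now an ester carbonyl carbon bearing O6, and O9 is drawn double-bonded to C5 on both sides of the arrow.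

Barriers from the complex of the two partners, in electronic energy, in the gas phase, on geometries optimised at B3LYP-D3(BJ)/def2-SVP. Counted from the separated molecules this step's barrier at M06-2X/def2-TZVP is 2.7 kcal/mol: the two first bind to a complex 4.8 kcal/mol below them, and it is from that complex that the climb to the saddle point starts; so the barriers here count from it. At M06-2X/def2-TZVP this step's barrier is 7.5 kcal/mol, at ωB97M-V/def2-TZVP 6.8 kcal/mol: a move by -0.7 kcal/mol. Its class, 248 steps computed alike, has a median of -1.1 kcal/mol for that change, with eight of ten from -1.5 kcal/mol to -0.7 kcal/mol: this step lies at the upper edge of that span. Add the class's median to a barrier at M06-2X/def2-TZVP: in eight of ten or more of these steps the sum lay within 0.4 kcal/mol of the barrier at ωB97M-V/def2-TZVP; on a next step of the class allow for as much. For this step too the sum came within the allowance: 6.4 kcal/mol, 0.4 kcal/mol from its barrier at ωB97M-V/def2-TZVP; taken as it is, the barrier at M06-2X/def2-TZVP misses that at ωB97M-V/def2-TZVP by 0.7 kcal/mol; this step is one of the 248 steps counted.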